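`C=[C:5](/[C:9](C)=[N:7]/N)[NH:2]C`

Which bonds have to be made and broken among N2, C5, C9 and N7 in `C=[C:5](/[C:9](C)=[N:7]/N)[NH:2]C>>C=[C:5]=[C:9](C)[N:7](N)[NH:2]C`? What changes in this step is this: a nitrogen-nitrogen bond forms, a carbon-nitrogen bond breaks, a carbon-carbon single bond becomes a double bond and a carbon-nitrogen double bond becomes a single bond; the class of this step holds steps that start from one molecule, taken from a public data set and computed anew, that share one pattern of such changes with it. Of a structure only the changing bonds, and which of them have an atom in common, decide on membership; 9 non-hydrogen atoms is the largest member's size.

What does the reactant carry at these four atoms? It is an open chain in which an enamine is joined to a hydrazone. C5 carries a terminal methylene group through a double bond, and it is also bonded to N2 and C9. N2 is a secondary amine nitrogen with a methyl group and one hydrogen. C9 carries a methyl group and is double-bonded to N7, and N7 carries an amino group.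

Which atom changes its partner? N2 does: N2-C5 breaks and N2-N7 forms in the same step. Between the other two pairs, C9-C5 rises to a double bond and C9-N7 drops to a single bond. At the saddle point N2, C5, C9 and N7 form a ring of four atoms.

What is new in the product? It holds a chain of three nitrogens, with N7 in the middle and bonded to C9, and N2 at one end with its methyl group and hydrogen. C5 carries no nitrogen and stands between two carbon-carbon double bonds, as the central atom of an allene.

Both barriers are electronic energies in the gas phase, counted from the minimum at the reactant end of the path, on geometries from B3LYP-D3(BJ)/def2-SVP. Between M06-2X/def2-TZVP and ωB97M-V/def2-TZVP this step's barrier moves by -1.2 kcal/mol: from 87.6 kcal/mol to 86.4 kcal/mol. That move has a median of -1.4 kcal/mol in its class (67 steps computed alike) and runs from -2.2 kcal/mol to -0.8 kcal/mol in eight of ten: this step lies inside that span. What carries over to a next step computed alike is the barrier at M06-2X/def2-TZVP plus the class's median, with an allowance of 0.8 kcal/mol, as an estimate of the barrier at ωB97M-V/def2-TZVP: eight of ten or more of the counted steps lay inside. If nothing is added, this step's barrier at M06-2X/def2-TZVP is 1.2 kcal/mol off the one at ωB97M-V/def2-TZVP; the class's median added gives a sum of 86.2 kcal/mol, 0.2 kcal/mol away: within the allowance. This step is one of the 67 steps counted.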